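`C=C[N:6]=[N+:4]=[N-:3].O=C1OC[CH:8]=[CH:7]1`

A ring of five reacting atoms, N6, N4, N3, C7 and C8, carries the bond changes of this series, and the vinyl member shows them as drawn in `C=C[N:6]=[N+:4]=[N-:3].O=C1OC[CH:8]=[CH:7]1>>C=C[N:6]1[N:4]=[N:3][C@@H:7]2C(=O)OC[C@H:8]12`. Every member pairs an azide with the same lactone, `O=C1[CH:7]=[CH:8]CO1`. Two bonds form, N6-C8 and N3-C7, and each closes the new ring. C8-C7 drops to a single bond, and N6-N4 drops to a single bond. In the lactone, C7 stands next to the carbonyl carbon and C8 next to the methylene carbon, so N3 ends up on the carbon beside the carbonyl and N6 on the carbon beside the methylene. The new ring shares C8-C7 with the lactone ring.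

What differs is the group on N6, and that group is bonded directly to a reacting atom. In the vinyl member it is a two-carbon chain with a carbon-carbon double bond. The other three members carry a benzene ring on N6: `[N-:3]=[N+:4]=[N:6]c1ccc([N+](=O)[O-])cc1`, `[N-:3]=[N+:4]=[N:6]c1cccc([N+](=O)[O-])c1` and `N#Cc1cccc([N:6]=[N+:4]=[N-:3])c1`, which belong to the 4-nitrophenyl, 3-nitrophenyl and 3-cyanophenyl members in that order. The 4-nitrophenyl and 3-nitrophenyl members share the nitro group and differ in its place on the ring. The 3-nitrophenyl and 3-cyanophenyl members share the place on the ring and differ in the group that stands there. In all three, the nitro or cyano group is bonded to a ring carbon other than the one bonded to N6.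

How high is the barrier in each member, and which other quantity changes with it? Unless something else is named, an energy here is an electronic energy at ωB97M-V/def2-TZVP on geometries from B3LYP-D3(BJ)/def2-SVP in the gas phase and a barrier is counted from the separated molecules. The calculation arranges the barriers in rising order of the barrier in electronic energy above the separated molecules at ωB97M-V/def2-TZVP//B3LYP-D3(BJ)/def2-SVP in the gas phase: the 3-nitrophenyl member, 19.4 kcal/mol, and the 3-cyanophenyl member, 19.5 kcal/mol, and the 4-nitrophenyl member, 20.0 kcal/mol, and the vinyl member, 20.1 kcal/mol, about the same. These values span a range of 0.7 kcal/mol between the lowest and the highest value of the barrier in electronic energy above the separated molecules at ωB97M-V/def2-TZVP//B3LYP-D3(BJ)/def2-SVP in the gas phase in the series.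

Does the reaction energy change from member to member along with the barrier? The computed values stand in rising order of the reaction energy in electronic energy between the separate, relaxed molecules of the two sides at ωB97M-V/def2-TZVP//B3LYP-D3(BJ)/def2-SVP in the gas phase: the vinyl member, -26.9 kcal/mol; the 3-nitrophenyl member, -25.3 kcal/mol, and the 3-cyanophenyl member, -24.8 kcal/mol, and the 4-nitrophenyl member, -24.7 kcal/mol, about the same.

How far has each new bond come at the transition state? Charges are IAO charges and bond orders are Wiberg bond orders in the IAO basis, at B3LYP-D3(BJ)/def2-SVP. The transition state is early in all four members. N6-C8 at the transition state of the vinyl member, 2.07 Å, is shorter than N3-C7, 2.15 Å. Among the members with a benzene ring, N3-C7 at the transition state of the 3-nitrophenyl member, 2.13 Å, is longer than N6-C8, 2.09 Å, and N3-C7 at the transition state of the 3-cyanophenyl member, 2.12 Å, is longer than N6-C8, 2.08 Å. The remaining saddle point has N6-C8 at 2.09 Å and N3-C7 at 2.12 Å at the transition state of the 4-nitrophenyl member. As for the progress of each bond, at the transition state of the vinyl member, N6-C8 and N3-C7 are about equally far along, and N6-C8 and N3-C7 are about equally far along at the transition state of the 4-nitrophenyl member. Likewise, N6-C8 and N3-C7 are about equally far along at the transition state of the 3-nitrophenyl member, and at the transition state of the 3-cyanophenyl member, N6-C8 and N3-C7 are about equally far along.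

Which charge does C7 carry at each saddle point? The optimised structures have C7 with a charge of -0.23 e at the transition state of the vinyl member and C7 with a charge of -0.22 e at the transition state of the 4-nitrophenyl member. The other two have C7 with a charge of -0.22 e at the transition state of the 3-nitrophenyl member and C7 with a charge of -0.22 e at the transition state of the 3-cyanophenyl member.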